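On the azide `[N-:3]=[N+:2]=[N:6]c1cccc([N+](=O)[O-])c1`, the nitrogen N6 carries a benzene ring, and that ring bears a nitro group meta to N6. N6 is joined to the central nitrogen N2, and N2 to the terminal nitrogen N3, which carries no further substituent. As drawn, N2 has a formal positive charge and N3 a formal negative charge. The second molecule, `C[C:8]#[C:4]Br`, is a bromopropyne: its carbon-carbon triple bond joins C8, which carries a methyl group, to C4, which carries a bromine atom. Neither carbon of the triple bond bears a hydrogen atom. The whole change, with labels on the reacting atoms, is `O=[N+]([O-])c1cccc([N:6]=[N+:2]=[N-:3])c1.C[C:8]#[C:4]Br>>C[c:8]1[n:6](-c2cccc([N+](=O)[O-])c2)[n:2][n:3][c:4]1Br`.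

The two molecules join at both ends of each reacting unit. N6-C8 forms between the nitrogen that bears the benzene ring and the carbon that bears the methyl group, and N3-C4 forms between the terminal nitrogen and the carbon that bears the bromine atom. No bond breaks as drawn: N2 and N3 stay bonded to each other, and C8-C4, a triple bond in the reactant, is a ring bond in the product.

The product `C[c:8]1[c:4](Br)[n:3][n:2][n:6]1-c1cccc([N+](=O)[O-])c1` is a triazole, a five-membered ring of three nitrogen atoms and two carbon atoms. Going round this ring, the atoms run N6, N2, N3, C4, C8 and back to N6. Every substituent keeps its original atom. The nitrophenyl group stays on N6, with the nitro group still meta to N6. The methyl group stays on C8, the ring neighbour of N6. The bromine atom stays on C4, the ring neighbour of N3. N2 and N3 carry no substituent in the product. Every atom of the two reactants is present in the product.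

As drawn, this reaction is a 1,3-dipolar cycloaddition of an azide to an alkyne; a card of that class is counted over 56 such reactions that we have computed ourselves, each with a path that joins its two ends; all of them pair an azide with an internal alkyne or ethyne. At ωB97M-V/def2-TZVP//B3LYP-D3(BJ)/def2-SVP in the gas phase, all energies are electronic; a barrier counts from the separated molecules. From 15.1 kcal/mol to 21.6 kcal/mol run the middle eight tenths of the card's barriers; the median of all is 20.0 kcal/mol. How far such an estimate carries, the members show: left out in turn and given the median of the others, they are missed by 2.0 kcal/mol on the mean; for 75% of them the estimate lies within two kcal/mol. The card's estimate for this reaction, made without it, comes to 19.9 kcal/mol. Computed for this reaction itself, the barrier is 21.1 kcal/mol. Among the card's barriers this one lies inside the span that holds eight of ten. The estimate missed by 1.2 kcal/mol, too low; that is smaller than the card's mean error of 2.0 kcal/mol. At the saddle point, N6-C8 measures 2.15 Å to 2.30 Å in eight of ten of the card's reactions, 2.23 Å by the card's estimate and 2.31 Å in the calculation; N3-C4 measures 2.12 Å to 2.25 Å in eight of ten of the card's reactions, 2.16 Å by the card's estimate and 2.13 Å in the calculation. As judged by how far its bonds have changed, the saddle point is early.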